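Student: A bromine at one end of the chain, an alkene at the other: how does this molecule close into two rings, and what does the path look like?

Tutor: Read the groups off the drawing first: `Br/[CH:8]=[CH:3]/[CH:1]=[CH:9]/COC[CH:7]=[CH2:2]>>Br[C@H:8]1[CH2:2][C@@H:7]2COC[C@H:9]2[CH:1]=[CH:3]1`. The bromine sits on C8, at the end of the run C8, C3, C1, C9, which carries its double bonds at C8-C3 and C1-C9. On C9 hangs a tether of methylene, oxygen and methylene that leads to C7. C7 carries the double bond C7-C2, and C2 is a methylene end. Two bonds form, C9-C7 and C8-C2. C1-C3 rises to a double bond, while C9-C1, C3-C8 and C7-C2 each drop to a single bond. The product as drawn holds a six-membered ring fused to a five-membered ring that contains the oxygen.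

As drawn, from left to right, this step is an intramolecular Diels-Alder reaction.

The transition state on this path is trans. The forecaster reasoned that without a strongly activating group the path should run in one stage through a single transition state. It reasoned that the short tether should force C9 and C7 into proximity, so C9-C7 should change before C8-C2. It argued that the bromine would pull electron density from C8 and hold C8-C2 back. The forecaster reasoned that the barrier should carry a torsional cost in the tether of the trans mode, and that the bromine should slightly deactivate the diene end. It judged that the transition state would be central because both bonds should still be partly formed.

Now to the calculation. For all that comes next, energies are given in electronic energy at B3LYP-D3(BJ)/def2-SVP in the gas phase and a barrier is counted from the minimum at the reactant end of the path, unless something else is named. Bond orders are Wiberg bond orders in the IAO basis and charges are IAO charges.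

Watch C9-C7 and C8-C2: the point at 3% of the stretch of the path in which the bonds change has an electronic energy at B3LYP-D3(BJ)/def2-SVP in the gas phase of 9.1 kcal/mol above the minimum at the reactant end of the path, with 2.60 Å for C9-C7 (bond order 0.06), 2.76 Å for C8-C2 (0.06).

Where does the transition state lie? The transition state comes at 45% of the stretch of the path in which the bonds change. The blind forecast that the transition state would be central does not hold: early or late is judged here by the bond orders: on average the two forming bonds have come 35% of their way at the transition state (early under 40%, late over 60%), which makes it early; the place on the way, in per cent of the stretch, is a second measure.

How high is that saddle point? Computed, it stands at a 21.6 kcal/mol barrier at ωB97M-V/def2-TZVP//B3LYP-D3(BJ)/def2-SVP in the gas phase, in electronic energy, above the minimum at the reactant end of the path. The path's own figure is a 17.2 kcal/mol barrier at B3LYP-D3(BJ)/def2-SVP in the gas phase, in electronic energy, above the minimum at the reactant end of the path. The blind forecast of 26.0 kcal/mol for the barrier in electronic energy above the minimum at the reactant end of the path at B3LYP-D3(BJ)/def2-SVP in the gas phase came out 8.8 kcal/mol too high.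

Do the two new bonds change together or one after the other? C9-C7 reaches half of its change at 54% of the stretch of the path in which the bonds change, and C8-C2 reaches half of its change at 55% of that stretch. C9-C7 and C8-C2 are about equally far along at the transition state. As to the sequence, the blind forecast that C9-C7 would change before C8-C2 along the path stays open: the calculation does not settle it.

And the shape of the whole path? The forecast that the path would run in one stage holds: the path runs in one stage.

Now C9-C7 and C8-C2 once again: the point at 73% of the stretch of the path in which the bonds change has an electronic energy at B3LYP-D3(BJ)/def2-SVP in the gas phase of 1.7 kcal/mol above the minimum at the reactant end of the path, with 1.86 Å for C9-C7 (bond order 0.76), 1.99 Å for C8-C2 (0.77).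

The point at 73% of that stretch is not the path's end: its energy stands 42.2 kcal/mol above the minimum at the product end of the path. The calculation gives a -40.5 kcal/mol reaction energy at B3LYP-D3(BJ)/def2-SVP in the gas phase, in electronic energy, between the minima at the two ends of the path.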